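In `N/[C:7](O)=[CH:9]\N[C:6](=O)[OH:1]>>N[C:7](O)([OH:1])[CH:9]1N[C:6]1=O`, which bonds change, and how far apart do the barriers of this step lie between two kinds of calculation?

C6-C9 has to form, C7-O1 has to form and C6-O1 has to break. A class here gathers steps in which the same bonds change; in this step a carbon-carbon bond forms, a carbon-oxygen bond forms, a carbon-oxygen bond breaks and a carbon-carbon double bond becomes a single bond; its fellow members are steps that start from one molecule, from a public data set, recomputed here. In the steps of one class the same bonds change and the same ones share an atom; the members have at most 10 non-hydrogen atoms.

The reactant is a carbamic acid whose nitrogen is bonded to C9, one end of a carbon-carbon double bond. C6 is the acid carbon: it carries a carbonyl oxygen, the hydroxyl oxygen O1 and that nitrogen. Besides the nitrogen, C9 bears a single hydrogen. C7, the other end of the double bond, bears an amino group and a hydroxyl group of its own. O1 leaves C6 for C7, and C6 takes C9 as its new partner. C7-C9 drops to a single bond. The product is an isomer of the reactant with a new ring of three atoms: C6, C9 and the nitrogen, a lactam with its carbonyl oxygen on C6. C7, now a saturated carbon, bears the amino group and two hydroxyl groups and hangs from the ring at C9.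

Counted from the minimum at the reactant end of the path: electronic energies, gas phase, geometries from B3LYP-D3(BJ)/def2-SVP throughout. This step's barrier reads 77.9 kcal/mol at B3LYP-D3(BJ)/def2-SVP and 76.0 kcal/mol at ωB97M-V/def2-TZVP, a move by -1.9 kcal/mol. Over 125 steps of the class, computed alike, that change has a median of +0.1 kcal/mol; its middle eight tenths run from -1.9 kcal/mol to +3.1 kcal/mol: this step lies at the lower edge of that span. In the median the class hardly moves, by +0.1 kcal/mol: what matters is the allowance; take the barrier at B3LYP-D3(BJ)/def2-SVP of a next step computed alike and add the median of its class; the barrier at ωB97M-V/def2-TZVP should lie within 3.0 kcal/mol of that: of the steps counted, eight of ten or more bear that out. Left as it stands, this step's 77.9 kcal/mol at B3LYP-D3(BJ)/def2-SVP lies 1.9 kcal/mol from its barrier at ωB97M-V/def2-TZVP; the sum with the median, 78.0 kcal/mol, is 2.0 kcal/mol off, within the allowance; here the barrier at B3LYP-D3(BJ)/def2-SVP taken as it is lies nearer than the sum. This step is itself among the 125 steps counted.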